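I look at the drawing first: `[C@@H]1(N(c2ccc(F)cc2)C(CS1)=O)c1c([nH:4][c:9](=[O:8])n([C@@H]2O[C@H](COC(C)=O)[C@@H](OC(C)=O)C2)c1)=O.C[OH:7]>>O=C(O[C@H]1C[C@H](n2[c:9]([n:4]c(c([C@@H]3SCC(N3c3ccc(cc3)F)=O)c2)=O)[OH:8])O[C@@H]1COC(=O)C)C.C[OH:7]`. On the left, the substrate carries H4 on N4. N4 sits in a ring, next to C9. C9 is double-bonded to O8. The methanol carries H7 on O7. On the right, N4 has lost H4 and O8 bears the former H7. The methanol now bears the former H4 on O7. So O8-H7 forms and H4-O7 forms. N4-H4 breaks and H7-O7 breaks. C9-O8 drops to a single bond and, in the Kekulé form, N4-C9 rises to a double bond. Everything else in the drawing is the same on both sides. I commit to that reading.

In kind, the step is a proton shift from a nitrogen to the oxygen of the carbonyl group beside it, with methanol carrying the proton.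

Now I ask two things: how high is the step, and what does the transition state look like? The forecaster had the structures, the bonds that change, the method and what was asked, but no number.

The forecaster reasoned that the methanol would sit between N4-H4 and O8. It reasoned that O7 would accept H4 and give up H7 in one event. The forecaster expected the product side to lie uphill, and it concluded that the transition state should be late. The forecaster argued that a transfer without the methanol would be very costly. It reasoned that the methanol would lower that cost. It pictured ion-pair character near the saddle point, with a protonated alcohol sitting on an anion of the ring. The forecaster thought that this would keep a real cost in the barrier. It judged that the basicity of methanol would help a little.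

For the bonds, the forecaster reasoned that N4-H4 was the more acidic bond, so H4 should be largely handed to O7 in the transition structure. It expected both protons near the middle of their transfers. It pictured O7 as a stretched oxonium-like centre holding both. It expected H4 slightly closer to O7 than H7. The forecaster reasoned that H7 would be bonding strongly to O8 in a late transition state.

Now the calculation. The neural network potential OrbMol v2 produced the geometries and energies. The potential was fitted to ωB97M-V with def2-TZVPD. Every electronic energy holds a correction from a small network trained on like steps at the potential's target DFT level. The measure is gas-phase electronic energy, from the partners' complex.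

I take the height of the step first. The calculation puts it at a 19.6 kcal/mol barrier. The blind guess of 19.0 kcal/mol for the barrier lay 0.6 kcal/mol too low. For the product side I have a 12.6 kcal/mol reaction energy from the first minimum to the last, where the products lie together as one complex. Just one starting conformer and arrangement of the partners was followed.

I turn to the geometry, beginning on the ring side. The reactant has an N4-H4 length of 1.02 Å at the reactant end. The saddle point has N4-H4 measuring 1.47 Å. Between O8 and H7, the computed structure shows O8-H7 of length 1.31 Å in the transition state. The product has an O8-H7 distance of 1.00 Å in the path's last minimum.

What about N4-C9 and C9-O8? Bond orders are Wiberg values, from GFN2-xTB. The transition state shows a bond order of 1.36 for N4-C9 at the transition state and a bond order of 1.36 for C9-O8. On the ring side, the hydrogens show a bond order of 0.23 for N4-H4 and a bond order of 0.31 for O8-H7. At O7 there are a bond order of 0.62 for H4-O7 and a bond order of 0.52 for H7-O7.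

Now the lengths at O7. The methanol on the left has H7-O7 of length 0.97 Å at the reactant end. At the saddle point this bond shows H7-O7 at 1.14 Å at the saddle. The guess of 1.26 Å for H7-O7 turned out 0.12 Å too long.

I go to the other bond at O7. The product has an H4-O7 separation of 0.98 Å in the path's last minimum. The transition state has H4-O7 of length 1.09 Å. The forecast of 1.20 Å for H4-O7 lay 0.11 Å too long. Zero-point energy is left out of the electronic energies, and a hydrogen moves in this step.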